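`CC(C)C(C)(C)[C:1]#[CH:3].C[S:4][OH:8]`

What can be said before any number? C3 is the terminal alkyne carbon and carries its own hydrogen. Its neighbour across the triple bond, C1, is attached to a quaternary carbon that bears two methyl groups and an isopropyl group. In the other partner, S4 carries a methyl group and is bonded to O8, and O8 carries H8. The reaction as drawn is `CC(C)C(C)(C)[C:1]#[CH:3].C[S:4][OH:8]>>CC(C)C(C)(C)/[CH:1]=[CH:3]/[S@@:4](C)=[O:8]`.

As drawn, from left to right, this step is a syn addition of a sulfenic acid to an alkyne over five centres, giving the vinyl sulfoxide.

The drawing can be checked bond by bond. Two bonds form, C3-S4 and C1-H8, and one breaks, O8-H8. C1-C3 is drawn triple on the left and double on the right, and S4-O8 goes from single to double. Sulfur ends on the terminal carbon, and H8 ends on the carbon attached to the quaternary centre.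

A sceptic wants two things settled before accepting any barrier for this step. How high is the saddle point above the two starting molecules? And when someone says "the barrier", which of several correct numbers is meant, and how far apart do those numbers lie?

The starting convention comes before any answer: what follows is electronic energy at ωB97M-V/def2-TZVP on geometries from B3LYP-D3(BJ)/def2-SVP in the gas phase wherever nothing else is named, with each barrier counted from the separated molecules. On that footing, the step has a 15.7 kcal/mol barrier at ωB97M-V/def2-TZVP//B3LYP-D3(BJ)/def2-SVP in the gas phase, in electronic energy, above the separated molecules.

Is a number with no vibrations in it the one to quote? The vibrations enter through zero-point energy, and the step then has a 14.2 kcal/mol barrier at ωB97M-V/def2-TZVP//B3LYP-D3(BJ)/def2-SVP in the gas phase, in electronic energy with zero-point energy, above the separated molecules. What does the enthalpy say? Next comes a 13.6 kcal/mol barrier at ωB97M-V/def2-TZVP//B3LYP-D3(BJ)/def2-SVP in the gas phase, in enthalpy, above the separated molecules.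

Free energy has to be examined as well, at first with every vibration treated as harmonic and with a standard pressure as the reference. The calculation arrives at a 26.1 kcal/mol barrier at ωB97M-V/def2-TZVP//B3LYP-D3(BJ)/def2-SVP in the gas phase, in free energy (harmonic, 1 atm), above the separated molecules.

But can the softest vibrations be trusted as harmonic? The treatment of low modes after Grimme places each vibration's entropy between that of a harmonic oscillator and that of a free rotor, the softer the vibration the closer to the rotor, while zero-point energy and enthalpy stay harmonic. With that treatment, the step has a 27.0 kcal/mol barrier at ωB97M-V/def2-TZVP//B3LYP-D3(BJ)/def2-SVP in the gas phase, in free energy (low modes after Grimme, 1 atm), above the separated molecules.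

One setting remains open to question, the standard state. What happens when a concentration replaces the pressure as the reference? The harmonic treatment then comes out as a 24.2 kcal/mol barrier at ωB97M-V/def2-TZVP//B3LYP-D3(BJ)/def2-SVP in the gas phase, in free energy (harmonic, 1 M), above the separated molecules. The treatment of low modes comes out as a 25.1 kcal/mol barrier at ωB97M-V/def2-TZVP//B3LYP-D3(BJ)/def2-SVP in the gas phase, in free energy (low modes after Grimme, 1 M), above the separated molecules.

Where does the step lead once the saddle point is passed? The step has a -19.5 kcal/mol reaction energy at ωB97M-V/def2-TZVP//B3LYP-D3(BJ)/def2-SVP in the gas phase, in electronic energy, between the minima at the two ends of the path. It also has a -11.9 kcal/mol reaction energy at B3LYP-D3(BJ)/def2-SVP in the gas phase, in electronic energy, between the minima at the two ends of the path.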